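Look at the drawn step, `C[C:6](=[CH2:3])[N-:7][N+:5]#[C:8]C#N>>C[C:6]1=[N:7][N:5]=[C:8](C#N)[CH2:3]1`, and begin with the bonds. C8-C3 is the one new bond, and no atom leaves, so nothing comes apart outright. The rest is a reshuffling of the drawn bonds: C6-C3 drops to a single bond, N7-C6 rises to a double bond, and C8-N5 goes from triple to double.

The step drawn here, read from left to right, is a 1,5-electrocyclisation of an N-vinyl nitrile imine.

What sits on the reacting atoms? C3 is a bare methylene end. C6 carries the methyl group and C8 carries the cyano group. Walk along the chain and you pass C3, C6, N7, N5 and C8, so the two chain ends are the atoms that meet. The formal charges belong to the middle of that chain: N7 is drawn negative and N5 positive. The product, `CC1=NN=C(C#N)C1`, shows neither charge, and it holds a five-membered ring.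

So what do you want to ask? How long is the new bond at the saddle point, and how far has it come? What do the other bonds look like at that moment? Does charge build up on either of the two carbons that meet? How high is the climb, and where does the path end?

Before we go on, the charges are IAO charges and the bond orders are of Wiberg's kind, in the IAO basis, at B3LYP-D3(BJ)/def2-SVP.

Take the new bond now. At the saddle point the calculation has C8-C3 measuring 2.40 Å at the transition state, set against C8-C3 measuring 1.50 Å at the product end of the path. It carries a C8-C3 bond order of 0.31 at the transition state, and C8-C3 has covered 25% of the way to its product bond order. Where between reactant and product does that put you? The transition state is early, and the path has a single stage.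

What about the bonds that are redrawn? The optimised saddle point has an N7-C6 bond order of 1.28 at the transition state, a C6-C3 bond order of 1.54 and a C8-N5 bond order of 1.90. N7-N5 is drawn single on both sides, and there you find an N7-N5 bond order of 1.42.

Does either closing carbon take on charge? On C8 the calculation sets a charge of -0.03 e on C8 at the reactant end of the path beside a charge of 0.00 e on C8 at the transition state. For C3 the pair is a charge of -0.34 e on C3 at the reactant end of the path and a charge of -0.33 e on C3 at the transition state.

Now to the energies. Here the level is ωB97M-V/def2-TZVP//B3LYP-D3(BJ)/def2-SVP in the gas phase, energies are told in free energy (harmonic, 1 atm) and a barrier is measured from the minimum at the reactant end of the path, save where something else is named. How high is the pass? The ring closure has a barrier that comes to 13.7 kcal/mol above the minimum at the reactant end of the path, in free energy (harmonic, 1 atm) at ωB97M-V/def2-TZVP//B3LYP-D3(BJ)/def2-SVP in the gas phase. And where does the step end? The path closes with a -50.9 kcal/mol reaction energy between the minima at the two ends of the path, in free energy (harmonic, 1 atm) at ωB97M-V/def2-TZVP//B3LYP-D3(BJ)/def2-SVP in the gas phase.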